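`C[C:7]#[N+:9][N-:5]c1ccc(C#N)cc1.c1csc([CH:6]=[O:1])c1`

The bonds I have to make are C7-O1 and N5-C6, and the whole change stands here: `C[C:7]#[N+:9][N-:5]c1ccc(C#N)cc1.c1csc([CH:6]=[O:1])c1>>C[C:7]1=[N:9][N:5](c2ccc(C#N)cc2)[C@H:6](c2cccs2)[O:1]1`. I see no bond lost outright. O1-C6 drops to a single bond. C7-N9 is drawn triple on the left and double on the right.

I take the partners one at a time. The left one is `C[C:7]#[N+:9][N-:5]c1ccc(C#N)cc1`. C7 carries the methyl group and is triple-bonded to N9. N9 bears the plus charge and N5 bears the minus charge. N5 also carries the benzene ring with the cyano group. The right one is `c1csc([CH:6]=[O:1])c1`. C6 is the carbonyl carbon, doubly bonded to O1, and it holds one hydrogen and the thiophene ring.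

Now the other side of the arrow: `C[C:7]1=[N:9][N:5](c2ccc(C#N)cc2)[C@H:6](c2cccs2)[O:1]1`. It holds a new five-membered ring of two carbons, two nitrogens and one oxygen. I walk round it. O1 is bound to both C6 and C7. N5 is bound to N9, to C6 and to its benzene ring. N9 stands between C7 and N5 and gains no new partner. C7 keeps its methyl group and C6 keeps its thiophene ring. The formal charges are gone from the drawing. That settles the bookkeeping.

As drawn, from left to right, this step is a 1,3-dipolar cycloaddition of a nitrile imine to a carbonyl group.

The path runs in one stage.

Now I leave the drawing and go to the path. I fix my terms here. Unless something else is named, barriers are counted from the complex of the two partners and given in electronic energy, in the gas phase, at B3LYP-D3(BJ)/def2-SVP. By bond order is meant the Wiberg bond order in the IAO basis.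

I keep my eye on two pairs of atoms, C7 with O1 and N5 with C6.

24% of the way along the stretch of the path in which the bonds change, the electronic energy at B3LYP-D3(BJ)/def2-SVP in the gas phase lies 9.7 kcal/mol above the complex of the two partners; C7-O1 measures 2.05 Å (bond order 0.22), N5-C6 measures 2.45 Å (0.16).

I stay with the same four atoms and ask the next thing. Where does the transition state lie?

The transition state lies at 31% of the stretch of the path in which the bonds change.

How high is it?

The computed climb is a barrier that comes to 10.2 kcal/mol in electronic energy above the complex of the two partners at B3LYP-D3(BJ)/def2-SVP in the gas phase. Beside it stands a barrier that comes to 11.4 kcal/mol in electronic energy above the complex of the two partners at ωB97M-V/def2-TZVP//B3LYP-D3(BJ)/def2-SVP in the gas phase.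

How far have the forming bonds come at the transition state?

Early or late is judged here by the bond orders: on average the two forming bonds have come 26% of their way at the transition state (early under 40%, late over 60%), which makes it early; the place on the way, in per cent of the stretch, is a second measure.

I go on past the top and look again at C7, O1, N5 and C6.

98% of the way along the stretch of the path in which the bonds change, the electronic energy at B3LYP-D3(BJ)/def2-SVP in the gas phase lies 24.5 kcal/mol below the complex of the two partners; C7-O1 measures 1.37 Å (bond order 1.02), N5-C6 measures 1.57 Å (0.88).

The path goes on beyond the point at 98% of that stretch: the energy there is still 10.3 kcal/mol above the minimum at the product end of the path. The calculation gives a -34.8 kcal/mol reaction energy in electronic energy between the minima at the two ends of the path at B3LYP-D3(BJ)/def2-SVP in the gas phase. B3LYP-D3(BJ)/def2-SVP puts this step's reaction energy too high: on the same geometries ωB97M-V/def2-TZVP gives -43.7 kcal/mol.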